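Begin at the reactant end of the path and trust only what is drawn: `COC[C:8](/[CH:7]=[CH:6]\[CH:3]=[CH:9]\C)=[C:2]=O>>COC[C:8]1=[CH:7][CH:6]=[CH:3][C@H:9](C)[C:2]1=O`. The step drawn here, read from left to right, is a six-electron ring closure of a dienylketene to a cyclohexa-2,4-dienone.

Read the left side atom by atom. C2 is the ketene carbon: it carries the oxygen by a double bond and is doubly bonded to C8 as well. C8 also holds the methoxymethyl group and the start of a chain that runs through C7, C6 and C3 to C9. C9 ends that chain and bears a methyl group. The chain has two double bonds, C7 to C6 and C3 to C9. The right side has a six-membered ring with a ketone in it. Going round that ring, the atoms run C2, C8, C7, C6, C3, C9 and back to C2. One bond forms, C2-C9, and none breaks. The others are a reshuffle. C8-C7 rises to a double bond, and C6-C3 rises to a double bond. C2-C8 drops to a single bond, C7-C6 drops to a single bond, and C3-C9 drops to a single bond. C2 keeps its oxygen, and the carbon-oxygen bond is drawn double on both sides. The methyl group on C9 and the methoxymethyl group on C8 stay on the same atoms. C9 is drawn in the product as a stereocentre, with its methyl group and one hydrogen.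

All of this has come from the drawing alone, and the drawing carries no energy. Any number needs its terms stated. Here the level is B3LYP-D3(BJ)/def2-SVP in the gas phase and the energies are given in electronic energy, unless something else is named; a barrier is counted from the minimum at the reactant end of the path. Likewise, the bond orders are of Wiberg's kind, in the IAO basis and the charges are IAO charges.

How far apart do C2 and C9 stand, and at what cost? 2% into the stretch of the path in which the bonds change, the electronic energy at B3LYP-D3(BJ)/def2-SVP in the gas phase stands at 2.2 kcal/mol above the minimum at the reactant end of the path; C2-C9 is 2.57 Å long (bond order 0.07).

Where does the transition state lie? The transition state comes at 41% of the stretch of the path in which the bonds change.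

How high is it? The calculation gives a 5.1 kcal/mol barrier in electronic energy above the minimum at the reactant end of the path at B3LYP-D3(BJ)/def2-SVP in the gas phase. Beside it stands an 8.8 kcal/mol barrier in electronic energy above the minimum at the reactant end of the path at ωB97M-V/def2-TZVP//B3LYP-D3(BJ)/def2-SVP in the gas phase.

How far has the bond change come at that saddle point? Judged by how far the bond change has come at the transition state, 27% (under 40% early, over 60% late), the transition state is early; the per cent of the stretch says where it lies on the way, which is another measure. The path runs in one stage.

How far along the stretch does the change in C2-C9 reach its midpoint? C2-C9 is half changed at 56% of the stretch of the path in which the bonds change.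

Past that mark, how long is C2-C9, and how much of a bond is it? 75% into the stretch of the path in which the bonds change, the electronic energy at B3LYP-D3(BJ)/def2-SVP in the gas phase stands at 6.2 kcal/mol below the minimum at the reactant end of the path; C2-C9 is 1.85 Å long (bond order 0.73). At 75% of that stretch the path is not yet at its end: the energy there lies 22.7 kcal/mol above the minimum at the product end of the path. The step as drawn has a reaction energy in electronic energy between the minima at the two ends of the path at B3LYP-D3(BJ)/def2-SVP in the gas phase that comes to -28.9 kcal/mol.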